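Begin at the reactant end of the path, where every atom is bonded as drawn on the left of this scheme: `C[C:7]1=[N+:3]([O-:9])CCC1.FC(F)(F)[N:2]=[CH2:6]>>C[C@@:7]12CCC[N:3]1[O:9][CH2:6][N:2]2C(F)(F)F`. As drawn, from left to right, this step is a 1,3-dipolar cycloaddition of a nitrone to an imine.

The left-hand partner is a cyclic nitrone. Its five-membered ring holds N3, C7 and three methylene carbons, with a double bond between C7 and N3. N3 carries the formal positive charge. O9 is bonded to N3 alone and carries the formal negative charge. The three atoms that matter in this molecule are therefore O9, N3 and C7, in a row, with the nitrogen in the middle. C7 bears a methyl group and has a ring methylene as its other neighbour, and it carries no hydrogen. N3 also has a ring methylene as a neighbour, and it carries no hydrogen either.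

The right-hand partner is a small open-chain imine with a double bond between N2 and C6. C6 is a plain methylene end with two hydrogens. N2 bears the trifluoromethyl group, so that group stands directly on a reacting atom, and its carbon holds three fluorines.

Now the bookkeeping of the bonds. Two bonds form, C7-N2 and O9-C6. The imine nitrogen thus ends up on the methyl-bearing carbon of the nitrone, and the methylene end of the imine ends up on the nitrone oxygen. C7-N3 drops to a single bond, and N2-C6 drops to a single bond. No bond breaks outright: O9 stays on N3, and C6 stays on N2.

The product has five atoms in a new ring: C7, N3, O9, C6 and N2. This ring is fused to the old five-membered ring, and the two rings share the C7-N3 bond. C7 now has four single bonds, to the methyl group, the ring methylene, N3 and N2, and it is drawn as a stereocentre. N2 keeps the trifluoromethyl group and has single bonds to C6 and C7. C6 is a methylene between O9 and N2. The product as drawn carries no formal charge. The transition state on the way there has the exo shape.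

Counted from the complex of the two partners, the energies are electronic, at B3LYP-D3(BJ)/def2-SVP in the gas phase; how far a bond has come is measured by the share made of its change in Wiberg bond order from end to end of the path. This step's barrier is 13.4 kcal/mol and its reaction energy -9.6 kcal/mol. At the saddle point C7-N2 measures 2.34 Å (bond order 0.24) and O9-C6 measures 1.68 Å (bond order 0.64). There the two forming bonds have come 44% of their way on the mean; in its class, 70 steps computed alike, the median is 44% and eight of ten lie between 41% and 47%: this step lies inside that span. Up to a reaction energy of -11.9 kcal/mol, their median, these steps make up the more downhill half, with saddle points at a median of 43%; the other half at 45%: in this class the bonds have come less far at the saddle points of the more downhill steps; this step is of the less downhill half. Its class beside two others computed alike, in the order of their median reaction energies; each gives that median and the median of how far the bonds have come at the saddle points: a Diels-Alder reaction, 3,898 steps: -35.0 kcal/mol, 35%; this step's class, 70 steps: -11.9 kcal/mol, 44%; a loss of carbon monoxide from a furan-2,3-dione to an alpha-oxoketene, 322 steps: +19.0 kcal/mol, 68%. Eight of ten or more of the steps of this step's class keep within 3 points of its median; allow for as much on a next step of the class; less far the more downhill that next step is.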